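`[CH2:6]=[N+:1]=[N-:4].COC[C:7]#[C:9]C`

What does an ethyl group in place of a hydrogen on C6 do to the barrier of the cycloaddition `[CH2:6]=[N+:1]=[N-:4].COC[C:7]#[C:9]C>>COC[C:7]1=[C:9](C)[N:4]=[N:1][CH2:6]1`?

As drawn, `[CH2:6]=[N+:1]=[N-:4]` has two hydrogens on C6. C6 is bonded to N1, and N4 stands at the end of the chain. The alkyne `COC[C:7]#[C:9]C` carries the methoxymethyl group on C7 and a methyl group on C9. In the reaction C6-C7 and N4-C9 form, and a ring of five atoms closes in the product `COC[C:7]1=[C:9](C)[N:4]=[N:1][CH2:6]1`. In the ethyl member the diazo compound is `CC[CH:6]=[N+:1]=[N-:4]`: an ethyl group replaces one hydrogen on C6, and the alkyne stays the same. The change sits directly on C6, an atom that gains a bond.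

The forecaster reasoned that the barrier would depend mainly on how well C6 could donate into the alkyne. It reasoned that an ethyl group on C6 would release electron density and raise the donor orbital of the dipole. The forecaster thought this would shrink the gap to the empty orbital of the alkyne and stabilise the partly formed C6-C7 bond. The forecaster reasoned that the ethyl group would have to turn away from the methoxymethyl arm on C7. The forecaster expected this cost to be outweighed by the electronic gain. The forecaster expected the ethyl member to have the lower barrier and estimated the gap from the balance of the two effects.

The setting, unless another is named: electronic energy, ωB97M-V/def2-TZVP//B3LYP-D3(BJ)/def2-SVP, the gas phase, with a barrier measured from the separated molecules. The blind forecast that the ethyl member would have the lower barrier holds: the barrier in electronic energy above the separated molecules at ωB97M-V/def2-TZVP//B3LYP-D3(BJ)/def2-SVP in the gas phase for the ethyl member, 14.3 kcal/mol, is lower than that for the hydrogen member, 16.4 kcal/mol. On the size of the gap, the blind forecast of 1.5 kcal/mol for the gap by which the ethyl member would lie below the other, both barriers taken in electronic energy above the separated molecules at ωB97M-V/def2-TZVP//B3LYP-D3(BJ)/def2-SVP in the gas phase, came out 0.6 kcal/mol too small, which counts as a hit. For the step from the hydrogen member to the ethyl member, the barrier in electronic energy above the separated molecules at ωB97M-V/def2-TZVP//B3LYP-D3(BJ)/def2-SVP in the gas phase of the ethyl member lies 2.1 kcal/mol below that of the hydrogen member.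

Next come the transition states of the two members. Bond orders are Wiberg bond orders in the IAO basis, at B3LYP-D3(BJ)/def2-SVP. The bond to ask about is C6-C7, on the atom that carries the change, and then N4-C9. The two members are about the same in the mean share of their change in bond order that the two forming bonds have made, the share of its change in bond order that C6-C7 has made, the share of its change in bond order that N4-C9 has made and the synchronicity, all at the transition state. Turning to the position on the path, the transition state is early in both members.

The two members can also be set side by side at the end of the step. As for the product side, the reaction energy in electronic energy between the separate, relaxed molecules of the two sides at ωB97M-V/def2-TZVP//B3LYP-D3(BJ)/def2-SVP in the gas phase for the hydrogen member, -57.3 kcal/mol, is higher than that for the ethyl member, -60.1 kcal/mol. Taken at the level used for the geometries, the barrier in electronic energy above the separated molecules at B3LYP-D3(BJ)/def2-SVP in the gas phase for the ethyl member, 11.0 kcal/mol, is lower than that for the hydrogen member, 12.6 kcal/mol.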